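`C[c:5]1o[c:7](C)[cH:6][cH:4]1.O=[N+]([O-])[CH:1]=[CH2:9]`

One group changes between these two reactions, and it sits on C1. You start with the nitro member, where the furan `Cc1ccc(C)o1` meets `C=C[N+](=O)[O-]`, and you set beside it the formyl member, where the furan meets `C=CC=O`. Here are the two reactions, nitro and then formyl: `C[c:5]1o[c:7](C)[cH:6][cH:4]1.O=[N+]([O-])[CH:1]=[CH2:9]>>C[C@:5]12O[C@:7](C)([CH:6]=[CH:4]1)[C@@H:1]([N+](=O)[O-])[CH2:9]2` and `C[c:5]1o[c:7](C)[cH:6][cH:4]1.O=C[CH:1]=[CH2:9]>>C[C@:5]12O[C@:7](C)([CH:6]=[CH:4]1)[C@@H:1](C=O)[CH2:9]2`.

Where does the group stand relative to the reacting atoms? Directly on one of them. C7-C1 forms in this step, and C5-C9 forms at the other end of the double bond. Around the furan ring, C4-C6 rises to a double bond, while C5-C4 and C6-C7 drop to single bonds. C9-C1 drops to a single bond as well. The reacting atoms form a ring of six atoms in both transition states, both of them exo, and the formyl member's is also s-cis.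

So what should you ask? What does the swap do to the barrier? How do the two new bonds stand in each member? Where does each step end?

Take the energy question now. From here on, what follows is electronic energy at ωB97M-V/def2-TZVP on geometries from B3LYP-D3(BJ)/def2-SVP in the gas phase wherever nothing else is named, with each barrier counted from the separated molecules. In the calculation, from the formyl member to the nitro member the barrier in electronic energy above the separated molecules at ωB97M-V/def2-TZVP//B3LYP-D3(BJ)/def2-SVP in the gas phase goes down by 3.2 kcal/mol, from 17.4 kcal/mol to 14.2 kcal/mol.

Now look inside the transition states, and note that the bond orders are of Wiberg's kind, in the IAO basis, at B3LYP-D3(BJ)/def2-SVP. The group stands on C1. The bond to ask about is C7-C1. How does it compare with C5-C9? For the nitro case, at the transition state of the nitro member, C5-C9 is further along than C7-C1. Turn to the formyl case: C5-C9 is further along than C7-C1 at the transition state of the formyl member. Now put the two members side by side: the two members are about the same in the mean share of their change in bond order that the two forming bonds have made, the share of its change in bond order that C5-C9 has made, the share of its change in bond order that C7-C1 has made and the synchronicity, all at the transition state.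

Where do these saddle points stand on the path? Here, the transition state is central in both members.

And where does each step end? The calculation tells you that the reaction energy in electronic energy between the separate, relaxed molecules of the two sides at ωB97M-V/def2-TZVP//B3LYP-D3(BJ)/def2-SVP in the gas phase for the nitro member, -18.0 kcal/mol, is lower than that for the formyl member, -13.5 kcal/mol.

Take one more look at the two barriers: the barrier in electronic energy above the separated molecules at B3LYP-D3(BJ)/def2-SVP in the gas phase for the formyl member, 12.5 kcal/mol, is higher than that for the nitro member, 8.9 kcal/mol.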